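The chain of `C/[CH:4]=[C:5](O)\[N:8]=[C:9](\N)O` runs from C4 through C5 and N8 to C9. C4 carries a methyl group and one hydrogen and is drawn with a double bond to C5. C5 bears a hydroxyl group and is drawn with a single bond to N8. N8 is drawn with a double bond to C9, and C9 bears an amino group and a hydroxyl group.

What has to happen for `C[CH:4]1[C:9](N)(O)[N:8]=[C:5]1O` to come out of this chain? The two ends meet: C9-C4 forms. As drawn, C5-C4 drops to a single bond, C5-N8 rises to a double bond, and C9-N8 drops to a single bond. One bond forms and none breaks. The product as drawn has a ring of four atoms, and C9 keeps both its amino group and its hydroxyl group.

What is the shape of the saddle point? The reacting atoms C4, C5, N8 and C9 form a ring of four atoms there.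

How high is the barrier, and how is it counted? The geometries of the saddle point and of the minima on both sides were optimised at B3LYP-D3(BJ)/def2-SVP, and what follows is electronic energy at B3LYP-D3(BJ)/def2-SVP in the gas phase wherever nothing else is named, with each barrier counted from the minimum at the reactant end of the path. For the ring closure the calculation finds a 45.4 kcal/mol barrier in electronic energy above the minimum at the reactant end of the path at B3LYP-D3(BJ)/def2-SVP in the gas phase. Across the step it arrives at a reaction energy in electronic energy between the minima at the two ends of the path at B3LYP-D3(BJ)/def2-SVP in the gas phase that comes to 17.8 kcal/mol.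

What does the dispersion term contribute to this number? Single points on the same geometries yield a 45.6 kcal/mol barrier in electronic energy above the minimum at the reactant end of the path at B3LYP/def2-SVP//B3LYP-D3(BJ)/def2-SVP in the gas phase. As for the term itself, at B3LYP-D3(BJ)/def2-SVP, in electronic energy, the D3(BJ) dispersion term moves the barrier, counted from the minimum at the reactant end of the path, by 0.1 kcal/mol, which counts as about the same. The two minima are separated by a reaction energy in electronic energy between the minima at the two ends of the path at B3LYP/def2-SVP//B3LYP-D3(BJ)/def2-SVP in the gas phase that comes to 17.5 kcal/mol.

What does the next level in the series give? The single points show a 46.8 kcal/mol barrier in electronic energy above the minimum at the reactant end of the path at M06-2X/def2-TZVP//B3LYP-D3(BJ)/def2-SVP in the gas phase. Set against B3LYP-D3(BJ)/def2-SVP, M06-2X/def2-TZVP//B3LYP-D3(BJ)/def2-SVP raises the barrier, counted from the minimum at the reactant end of the path, by 1.4 kcal/mol, both in electronic energy in the gas phase. For the step as a whole there is a reaction energy in electronic energy between the minima at the two ends of the path at M06-2X/def2-TZVP//B3LYP-D3(BJ)/def2-SVP in the gas phase that comes to 13.8 kcal/mol.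

One level remains; what does it say of the two ends of the path and of the saddle point between them? The minima are joined by a reaction energy in electronic energy between the minima at the two ends of the path at ωB97M-V/def2-TZVP//B3LYP-D3(BJ)/def2-SVP in the gas phase that comes to 11.5 kcal/mol. For the saddle point the single points come out with a 45.0 kcal/mol barrier in electronic energy above the minimum at the reactant end of the path at ωB97M-V/def2-TZVP//B3LYP-D3(BJ)/def2-SVP in the gas phase. Set against B3LYP-D3(BJ)/def2-SVP, ωB97M-V/def2-TZVP//B3LYP-D3(BJ)/def2-SVP moves the barrier, counted from the minimum at the reactant end of the path, by 0.5 kcal/mol, which counts as about the same, both in electronic energy in the gas phase.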